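`COC(=O)[C@@:6]12C[C@@](C)(Cl)[C@@H:4]([CH:1]=[CH:8]1)[O:3][C:7]2=O`

What has to happen to C6-C7 and C4-O3 to get from one side to the other of `COC(=O)[C@@:6]12C[C@@](C)(Cl)[C@@H:4]([CH:1]=[CH:8]1)[O:3][C:7]2=O>>COC(=O)[C:6]1=[CH:8][CH:1]=[CH:4][C@](C)(Cl)C1.O=[C:7]=[O:3]`?

As drawn, from left to right, this step is a retro-Diels-Alder loss of carbon dioxide from the bicyclic adduct of a 2-pyrone and an alkene.

C6-C7 and C4-O3 are the two bonds that break, and no pair of atoms that is unbonded in the reactant becomes bonded in the products. Both broken bonds belong to one bridge of the reactant, `COC(=O)[C@@:6]12[CH:8]=[CH:1][C@@H:4]([O:3][C:7]1=O)[C@](C)(Cl)C2`, so let us take that molecule atom by atom. It is a bicyclic lactone with C4 and C6 as its bridgehead atoms. Three bridges join them. In one, the alkene carbons C1 and C8 stand with C1 on C4 and C8 on C6. In the second, the lactone unit has O3 on C4 and the carbonyl carbon C7 on C6. In the third, a methylene group stands on C6, and a carbon bearing a methyl group and a chlorine atom stands on C4. Beyond its ring bonds, C6 carries the methyl ester group, and C4 carries one hydrogen.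

The product side holds two molecules. One is `COC(=O)[C:6]1=[CH:8][CH:1]=[CH:4][C@](C)(Cl)C1`, a cyclohexadiene whose ring has six carbon atoms. In it, C6-C8 rises to a double bond, C1-C4 rises to a double bond, and C8-C1 drops to a single bond. The ester group stands on C6, one end of a double bond, and the carbon with the methyl group and the chlorine atom is bonded to C4, one end of the other. The second product, `O=[C:7]=[O:3]`, is built from C7, O3 and the carbonyl oxygen on C7, and in it O3-C7 rises to a double bond.

Each reaction energy is taken between the separate, relaxed molecules of the two sides; one set of geometries, optimised at B3LYP-D3(BJ)/def2-SVP, serves both levels; the energies are electronic, in the gas phase. This step's reaction energy is -18.1 kcal/mol at B3LYP/def2-SVP and -10.9 kcal/mol at B3LYP-D3(BJ)/def2-SVP: the reaction energy shifts by +7.2 kcal/mol. Over 384 counted steps of this class, shifts run from +5.5 kcal/mol to +7.2 kcal/mol in eight cases of ten, with a median of +6.2 kcal/mol; this step is among those counted and lies at the upper end of that span. For a further step of this class, the class's rule gives its reaction energy at B3LYP-D3(BJ)/def2-SVP as the one at B3LYP/def2-SVP plus 6.2 kcal/mol, give or take 1.0 kcal/mol, as far as that span reaches from the median; the margin tells how well the one level can stand in for the other in this class, not how accurate either is. For this step the rule yields -18.1 kcal/mol plus 6.2 kcal/mol, that is -11.9 kcal/mol; at B3LYP-D3(BJ)/def2-SVP the calculation gives -10.9 kcal/mol, 1.0 kcal/mol away, inside the margin.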